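How do these two molecules become one ring, and what happens to each bond on the way?

Let us begin at the reactant end of the path and read the reaction as drawn: `C[N+:9](=[CH2:2])[N-:1]C(=O)C(F)(F)F.CC/[CH:8]=[CH:4]/C>>CC[C@@H:8]1[N:1](C(=O)C(F)(F)F)[N:9](C)[CH2:2][C@H:4]1C`.

The step drawn here, read from left to right, is a 1,3-dipolar cycloaddition of an azomethine imine to an alkene.

Take `C[N+:9](=[CH2:2])[N-:1]C(=O)C(F)(F)F` and read it atom by atom. N9 carries the positive formal charge; it is doubly bonded to the methylene carbon C2, and singly bonded to a methyl group and to N1. N1 carries the negative formal charge and bears the trifluoroacetyl group. The chain of C2, N9 and N1 is the part of this molecule that reacts.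

Now take `CC/[CH:8]=[CH:4]/C`. Its double bond joins C4, which bears a methyl group, to C8, which bears an ethyl group.

Set both beside the product, `CC[C@@H:8]1[N:1](C(=O)C(F)(F)F)[N:9](C)[CH2:2][C@H:4]1C`. This molecule holds a ring of five atoms. Two bonds form: C2-C4 and N1-C8. C2-N9 drops to a single bond, and C4-C8 drops to a single bond. N9 and N1 stay bonded to each other, and each keeps its substituent: N9 its methyl group, N1 its trifluoroacetyl group.

The structures tell us which bonds change. What they leave open is where the transition state lies and how the two new bonds relate in time.

From here on we need numbers, and two conventions come with them. Unless the sentence names something else, read every energy as electronic energy at B3LYP-D3(BJ)/def2-SVP in the gas phase and every barrier as measured from the complex of the two partners. Charges are IAO charges and bond orders are Wiberg bond orders in the IAO basis.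

Watch C2-C4 and N1-C8 as the calculation follows the path. 24% into the stretch of the path in which the bonds change, the electronic energy at B3LYP-D3(BJ)/def2-SVP in the gas phase stands at 7.8 kcal/mol above the complex of the two partners; C2-C4 is 2.35 Å long (bond order 0.22), N1-C8 is 2.47 Å long (0.13).

Where does the transition state lie? 37% of the stretch of the path in which the bonds change lies before the transition state. The transition state has the endo shape.

How high does it stand? The calculation finds a 9.3 kcal/mol barrier at B3LYP-D3(BJ)/def2-SVP in the gas phase, in electronic energy, above the complex of the two partners. Beside it stands a 13.1 kcal/mol barrier at ωB97M-V/def2-TZVP//B3LYP-D3(BJ)/def2-SVP in the gas phase, in electronic energy, above the complex of the two partners.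

Is the transition state early or late? Early or late is judged here by the bond orders: on average the two forming bonds have come 32% of their way at the transition state (early under 40%, late over 60%), which makes it early; the place on the way, in per cent of the stretch, is a second measure.

Which of the two new bonds has come further there? C2-C4 is further along than N1-C8 at the transition state.

Do the two bonds change together or one after the other? Along the path C2-C4 changes before N1-C8. C2-C4 is half changed at 42% of the stretch of the path in which the bonds change, and N1-C8 is half changed at 60% of that stretch. The path runs in one stage.

Look at C2-C4 and N1-C8 once more, beyond the transition state. 48% into the stretch of the path in which the bonds change, the electronic energy at B3LYP-D3(BJ)/def2-SVP in the gas phase stands at 7.2 kcal/mol above the complex of the two partners; C2-C4 is 1.91 Å long (bond order 0.63), N1-C8 is 2.28 Å long (0.36). The point at 48% of that stretch is not the path's end: its energy stands 42.7 kcal/mol above the minimum at the product end of the path. The path carries a reaction energy of -35.5 kcal/mol at B3LYP-D3(BJ)/def2-SVP in the gas phase, in electronic energy, between the minima at the two ends of the path.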